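`Cl[C:7](=[CH2:1])[CH:3]=[O:6].CC(C)O[CH:4]=[C:9](C)C`

Notes to self on one step. In one partner C7 carries the chlorine and sits between the methylene carbon C1 and the aldehyde carbon C3, and C3 is double-bonded to O6. In the other partner C4 carries the isopropoxy oxygen and one hydrogen, and its double-bond neighbour C9 carries two methyl groups. The step as drawn: `Cl[C:7](=[CH2:1])[CH:3]=[O:6].CC(C)O[CH:4]=[C:9](C)C>>CC(C)O[C@@H:4]1[O:6][CH:3]=[C:7](Cl)[CH2:1][C:9]1(C)C`. The step drawn here, read from left to right, is a hetero-Diels-Alder reaction of a heterodiene with an alkene.

Reading the two sides against each other: C1-C9 forms and O6-C4 forms. The ring in the product runs O6, C3, C7, C1, C9, C4. C1-C7 drops to a single bond, C3-O6 drops to a single bond, C9-C4 drops to a single bond, and C7-C3 rises to a double bond.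

The forecaster reasoned that the chlorine on C7 and the carbonyl would make the chain from C1 to O6 strongly electron-poor. It reasoned that the alkoxy group would raise the electron density at C9. The main orbital interaction would then pair a nucleophilic C9 with an electrophilic C1. O6 would close onto C4, where the alkoxy oxygen could hold developing positive charge. The forecaster expected C1-C9 to form ahead of O6-C4 because the polarization would be large. It expected this polar activation to keep the barrier low. The forecaster judged that the transition state would be early, with O6-C4 only starting there. It concluded that this gap in timing would give a path in two stages through a single transition state.

Now the calculation. For all the energies below, what follows is electronic energy at B3LYP-D3(BJ)/def2-SVP in the gas phase, with each barrier counted from the complex of the two partners, wherever nothing else is named. For the bonds, by bond order is meant the Wiberg bond order in the IAO basis.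

Where does the transition state lie? The transition state lies at 34% of the stretch of the path in which the bonds change. Watching C1-C9 and O6-C4, the point at 34% of the stretch of the path in which the bonds change has an electronic energy at B3LYP-D3(BJ)/def2-SVP in the gas phase of 15.4 kcal/mol above the complex of the two partners, with 1.90 Å for C1-C9 (bond order 0.56), 2.63 Å for O6-C4 (0.13).

How high is the saddle point? The calculation gives a barrier that comes to 19.3 kcal/mol in electronic energy above the complex of the two partners at ωB97M-V/def2-TZVP//B3LYP-D3(BJ)/def2-SVP in the gas phase. The path itself has a barrier that comes to 15.4 kcal/mol in electronic energy above the complex of the two partners at B3LYP-D3(BJ)/def2-SVP in the gas phase. The blind forecast of 12.0 kcal/mol for the barrier in electronic energy above the complex of the two partners at B3LYP-D3(BJ)/def2-SVP in the gas phase was 3.4 kcal/mol too low.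

On where the saddle point sits, the blind forecast that the transition state would be early holds: early or late is judged here by the bond orders: on average the two forming bonds have come 35% of their way at the transition state (early under 40%, late over 60%), which makes it early; the place on the way, in per cent of the stretch, is a second measure.

Do the two new bonds change together or one after the other? The blind forecast that C1-C9 would change before O6-C4 along the path holds: along the path O6-C4 lags behind C1-C9. C1-C9 has made half of its change by 31% of the stretch of the path in which the bonds change, and O6-C4 has made half of its change by 72% of that stretch.

How many stages does the path have? The blind forecast that the path would run in two stages does not hold: the path has a single stage.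

Then, at C1-C9 and O6-C4, the point at 74% of the stretch of the path in which the bonds change has an electronic energy at B3LYP-D3(BJ)/def2-SVP in the gas phase of 6.6 kcal/mol above the complex of the two partners, with 1.59 Å for C1-C9 (bond order 0.90), 2.03 Å for O6-C4 (0.47).

The path goes on beyond the point at 74% of that stretch: the energy there is still 32.8 kcal/mol above the minimum at the product end of the path. For the step the calculation has a -26.2 kcal/mol reaction energy in electronic energy between the minima at the two ends of the path at B3LYP-D3(BJ)/def2-SVP in the gas phase.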